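I start with the reaction as drawn: `Clc1c(cc(cc1)[C@H]1[C@@H]([C@@H](O)[C@@H]([C@H](O1)[C@@H](O)C[CH:2]=[CH2:9])O)O)Cc1sc(cn1)-c1ccco1.c1(ccc(cc1)F)[C:3]#[N+:8][O-:4]>>[O:4]1[N:8]=[C:3](c2ccc(F)cc2)[CH2:9][C@H:2]1C[C@H](O)[C@H]1O[C@@H](c2cc(c(cc2)Cl)Cc2ncc(-c3occc3)s2)[C@@H]([C@@H](O)[C@@H]1O)O`. The forecaster had the structures, the bonds that change, the method and the questions, and no number. The forecaster thought that both new bonds would form in one step, with unequal progress. In kind, the step is a cycloaddition of a nitrile oxide to a terminal alkene.

I read the drawing next. C9 is the terminal methylene carbon of the alkene. C2 is the internal alkene carbon, and it carries the chain. C3 is the nitrile oxide carbon, and it carries the fluorophenyl ring. O4 is the oxygen on N8. C9-C3 forms. C2-O4 forms. C9-C2 falls to a single bond. C3-N8 drops to a double bond. I commit to that reading and go on.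

Now the lengths. The forecaster expected C9-C3 to be the shorter new bond at the saddle point because C3 would have to bend out of its linear arrangement and rehybridise. It reasoned that C9 would be open and would carry the larger orbital coefficient on the accessible side. The forecaster expected C2-O4 to be the longer one because C2 would bear the alkyl chain. It reasoned that the oxygen would be a looser, more polar partner.

Now the barrier. The forecaster reasoned that the alkene would give no strong electronic push. It argued that the high-energy dipole would make the step strongly exothermic. The forecaster pictured the hydroxyl groups and the aryl surfaces holding the dipole oxygen before reaction. Part of that binding should be lost at the saddle point, and bending the dipole should cost energy as well.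

I turn to the calculation. The energies and coordinates come from OrbMol v2, a neural network potential. The potential imitates ωB97M-V with def2-TZVPD. A small network trained on related steps at the potential's target DFT level corrected both geometries and energies. The scale is gas-phase electronic energy, from the complex of both partners.

How high is the step? The calculation arrives at a barrier of 17.8 kcal/mol. The blind guess of 14.5 kcal/mol for the barrier came out 3.3 kcal/mol too low. The reaction itself comes with a -49.4 kcal/mol reaction energy between the two end minima. The barrier counts from one arrangement and conformer of the partners, and a lower one is not ruled out.

Next I want the bonds. GFN2-xTB gave charges and Wiberg bond orders. The saddle point carries a bond order of 0.25 for C9-C3 in the transition structure and a bond order of 0.17 for C2-O4. The same saddle point carries a bond order of 1.71 for C9-C2, a bond order of 2.07 for C3-N8 and a bond order of 1.37 for N8-O4.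

How long are the new bonds? In the product I find C9-C3 measuring 1.50 Å at the product end and C2-O4 measuring 1.45 Å at the end of the path. Back at the saddle point, I read C9-C3 measuring 2.18 Å in the transition structure. The forecast of 2.22 Å for C9-C3 came out 0.04 Å too long. The oxygen side shows a C2-O4 distance of 2.35 Å at the saddle point. The guess of 2.40 Å for C2-O4 turned out 0.05 Å too long. The drawing leaves out a hydrogen bond from a hydroxyl hydrogen of the substrate to O4, present at the start.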